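`C[Se@@:4](=[O:5])[C:7]1([CH3:9])CCC1`

A: The bonds to account for are H9-O5, which forms, and H9-C9 and C7-Se4, which break, in `C[Se@@:4](=[O:5])[C:7]1([CH3:9])CCC1>>C[Se:4][OH:5].C1C[C:7](=[CH2:9])C1`.

B: Read the reactant for me. What does Se4 carry?

A: Se4 carries a methyl group, the oxygen O5 and the ring carbon C7. C7 is one of the four atoms of a carbon ring, and it also bears the methyl carbon C9.

B: Which hydrogen can reach O5?

A: C7 has no hydrogen of its own, so H9 comes from C9. The ring stands unchanged on both sides of the drawing.

B: And the two products?

A: One is `C[Se:4][OH:5]`, with the former H9 on O5. The other is `[CH2:9]=[C:7]1CCC1`, which keeps the four-membered ring. In it, C9-C7 rises to a double bond, while in the first product Se4-O5 drops to a single bond. As drawn, from left to right, this step is a selenoxide syn elimination.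

B: Which energy and which bond measure do we use along the path?

A: What follows is electronic energy at B3LYP-D3(BJ)/def2-SVP in the gas phase, with each barrier counted from the minimum at the reactant end of the path, wherever nothing else is named. Also, by bond order is meant the Wiberg bond order in the IAO basis.

B: Where do H9, O5 and Se4 stand at the first point we take?

A: Once 2% of the stretch of the path in which the bonds change lies behind, the electronic energy at B3LYP-D3(BJ)/def2-SVP in the gas phase has come to 5.1 kcal/mol above the minimum at the reactant end of the path; H9-O5 measures 2.01 Å (bond order 0.05), H9-C9 measures 1.11 Å (0.90), C7-Se4 measures 2.15 Å (0.74).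

B: Where does the transition state lie?

A: The transition state is reached at 56% of the stretch of the path in which the bonds change.

B: How high is it?

A: The calculation finds a barrier that comes to 18.9 kcal/mol in electronic energy above the minimum at the reactant end of the path at B3LYP-D3(BJ)/def2-SVP in the gas phase. Beside it stands a barrier that comes to 27.2 kcal/mol in electronic energy above the minimum at the reactant end of the path at ωB97M-V/def2-TZVP//B3LYP-D3(BJ)/def2-SVP in the gas phase.

B: How far have the bonds come there?

A: Early or late is judged here by the bond orders: on average the three forming and breaking bonds have come 47% of their way at the transition state (early under 40%, late over 60%), which makes it central; the place on the way, in per cent of the stretch, is a second measure.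

B: Do H9-C9 and H9-O5 change together or one after the other?

A: Along the path H9-C9 and H9-O5 change together. The path has a single stage.

B: And where does C7-Se4 reach the midpoint of its change?

A: C7-Se4 reaches half of its change at 56% of the stretch of the path in which the bonds change.

B: Where do H9, C9 and Se4 stand at the closing point of the stretch?

A: Once 99% of the stretch of the path in which the bonds change lies behind, the electronic energy at B3LYP-D3(BJ)/def2-SVP in the gas phase has come to 2.3 kcal/mol above the minimum at the reactant end of the path; H9-O5 measures 0.99 Å (bond order 0.79), H9-C9 measures 1.90 Å (0.07), C7-Se4 measures 2.92 Å (0.06).

B: And beyond that point?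

A: From the point at 99% of that stretch the energy has 6.9 kcal/mol yet to fall to the minimum at the product end of the path. The calculation gives a reaction energy of -4.6 kcal/mol in electronic energy between the minima at the two ends of the path at B3LYP-D3(BJ)/def2-SVP in the gas phase.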